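`Cl[C:3]#[N+:4][O-:9].CC(C)(C)C(=O)[CH:5]=[CH2:1]>>CC(C)(C)C(=O)[C@H:5]1[C:3](Cl)=[N:4][O:9][CH2:1]1`

`[CH:3]#[N+:4][O-:9].CC(C)(C)C(=O)[CH:5]=[CH2:1]>>CC(C)(C)C(=O)[C@@H:5]1[CH:3]=[N:4][O:9][CH2:1]1`

The pair shown is made of two reactions of a single class: from left to right as drawn, a 1,3-dipolar cycloaddition of a nitrile oxide to an alkene each time.

One group is changed between the two reactions: on C3 the chloro member carries a chlorine atom and the hydrogen member a hydrogen atom. On the left-hand side of each reaction stand two molecules. One is the nitrile oxide, a chain of C3, N4 and O9, with C3 triple-bonded to N4, a positive charge on N4 and a negative charge on O9. The other is the alkene, with a double bond C5-C1; C1 is a methylene end, and C5 bears a ketone carbonyl with a tert-butyl group on it. On the right-hand side of each reaction stands one molecule, a five-membered ring of C3, N4, O9, C1 and C5. It has two bonds that the left-hand side lacks: C3-C5 and O9-C1. No bond is gone outright. C3-N4, triple on the left, is a double bond on the right; C5-C1 drops to a single bond; the charges on N4 and O9 are gone. The changed group sits directly on C3, an atom whose bonds change, on both sides of both reactions: on the left at the carbon end of the nitrile oxide, on the right on the ring carbon joined to C5 and N4.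

Either member's reaction energy is a difference between the separate, relaxed molecules of the two sides: right-hand side less left-hand side; reactants and products keep their gas-phase structures, and the solvent model is applied to these in a single-point calculation; the level B3LYP-D3(BJ)/def2-SVP and electronic energy are common to the four reaction energies; two reaction energies within 1.0 kcal/mol of each other are too close to call; otherwise the more negative one is named as the lower.

In the gas phase the reaction energy of the chloro member is -51.1 kcal/mol and that of the hydrogen member -40.1 kcal/mol, so that the chloro member lies 11.0 kcal/mol lower.

The reaction energies in a conductor-like polarizable continuum model of toluene are -51.5 kcal/mol (the chloro member) and -40.2 kcal/mol (the hydrogen member); the two differ by 11.3 kcal/mol, with the chloro member the lower.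

On paper, the hydrogen member's reaction forwards and the chloro member's backwards add up to an exchange, whose energy is the hydrogen member's reaction energy less the chloro member's.

As the medium changes, the chloro member's reaction energy shifts by -0.4 kcal/mol, the hydrogen member's by -0.1 kcal/mol; that takes the difference from +11.0 kcal/mol to +11.3 kcal/mol: a change of 0.3 kcal/mol.

From 961 reactions of this class 865 pairs were formed and counted: by size, reaction energies shift by 0.4 kcal/mol in the median and differences change by 0.3 kcal/mol; eight in ten differences change by no more than 0.7 kcal/mol; a lower member can be named in the gas phase in 624 pairs: in the conductor-like model of toluene the same member is lower in 589, the other in none, and the call is too close in 35; that count includes this pair.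

Given a further pair from this class, the difference in the gas phase serves as the estimate in the conductor-like model of toluene, to within 0.7 kcal/mol eight times out of ten; the lower member stays the lower in 589 of 624 pairs that can be ranked; single reaction energies are shifted more, but less than twice as much: 0.4 kcal/mol against 0.3 kcal/mol in the median; the 0.7 kcal/mol reflects how the differences scatter, not how accurate the continuum model is.

In this pair the difference changes by 0.3 kcal/mol, within the rule's 0.7 kcal/mol; in the gas phase as in the conductor-like model of toluene, the lower reaction energy belongs to the chloro member.

How often such an estimate holds was counted on some computed cases of the class; for further cases it may hold less often.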